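Begin with the ring of atoms in which the bonds change, and to see it you need the reaction as drawn: `CS(=O)(=O)[N:2]=[N+:3]=[N-:8].CC(=O)[C:9]#[CH:6]>>CC(=O)[c:9]1[n:8][n:3][n:2](S(C)(=O)=O)[cH:6]1`. What can you read off the drawing? N2 carries the methanesulfonyl group and is bonded to N3, and N3 is bonded to N8 at the end of the chain. C9 carries the acetyl group, and C6 is the terminal carbon with its hydrogen. Which bonds must form? Two of them: N2-C6 and N8-C9. At the transition state the five atoms N2, N3, N8, C9 and C6 form a ring. The step drawn here, read from left to right, is a 1,3-dipolar cycloaddition of an azide to an alkyne.

Now you have one saddle point, and you want a number for it. How high is it? From which starting point do you count? And what becomes of the number when you change the level of theory on the same structures? Fix the convention before you quote anything. The setting, unless another is named: electronic energy, ωB97M-V/def2-TZVP//B3LYP-D3(BJ)/def2-SVP, the gas phase, with a barrier measured from the separated molecules.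

For this saddle point the calculation gives a barrier of 18.0 kcal/mol at ωB97M-V/def2-TZVP//B3LYP-D3(BJ)/def2-SVP in the gas phase, in electronic energy, above the separated molecules. Is that the barrier? It is one barrier. The two molecules also meet in a complex at the reactant end of the path, and that minimum is a starting point of its own. The same saddle point has a barrier of 20.7 kcal/mol at ωB97M-V/def2-TZVP//B3LYP-D3(BJ)/def2-SVP in the gas phase, in electronic energy, above the complex of the two partners. How far apart do the two zeros lie at the level that made the geometries? Counted from the complex of the two partners the barrier in electronic energy at B3LYP-D3(BJ)/def2-SVP in the gas phase is 7.4 kcal/mol higher than counted from the separated molecules. Keep basis-set superposition in mind: with a double-zeta basis, partners that sit close use each other's basis functions, so the complex and the saddle point both come out a few kcal/mol too low relative to the separated molecules.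

Now turn to the level of theory. What does each one give? Keeping the structures of the saddle point and of the minima on both sides as B3LYP-D3(BJ)/def2-SVP gave them, the barrier in electronic energy above the separated molecules in the gas phase is 12.3 kcal/mol at B3LYP-D3(BJ)/def2-SVP, 16.2 kcal/mol at M06-2X/6-31G(d), 17.1 kcal/mol at ωB97X-D/6-311+G(d,p), 16.5 kcal/mol at ωB97X-D/def2-SVP and 18.0 kcal/mol at ωB97M-V/def2-TZVP.

Set each against the level that made the geometries, one at a time. From B3LYP-D3(BJ)/def2-SVP to M06-2X/6-31G(d)//B3LYP-D3(BJ)/def2-SVP the barrier, counted from the separated molecules, rises by 3.9 kcal/mol; both barriers are in electronic energy in the gas phase. Next, from B3LYP-D3(BJ)/def2-SVP to ωB97X-D/def2-SVP//B3LYP-D3(BJ)/def2-SVP the barrier, counted from the separated molecules, rises by 4.2 kcal/mol; both barriers are in electronic energy in the gas phase. Then, from B3LYP-D3(BJ)/def2-SVP to ωB97X-D/6-311+G(d,p)//B3LYP-D3(BJ)/def2-SVP the barrier, counted from the separated molecules, rises by 4.8 kcal/mol; both barriers are in electronic energy in the gas phase.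

Where does the step lead? It leads to `CC(=O)[c:9]1[cH:6][n:2](S(C)(=O)=O)[n:3][n:8]1`, where the five atoms make up the ring of the product, with the methanesulfonyl group on N2 and the acetyl group on C9. The path shows a reaction energy of -65.7 kcal/mol at B3LYP-D3(BJ)/def2-SVP in the gas phase, in electronic energy, between the minima at the two ends of the path. The path also shows a reaction energy of -68.4 kcal/mol at ωB97M-V/def2-TZVP//B3LYP-D3(BJ)/def2-SVP in the gas phase, in electronic energy, between the minima at the two ends of the path.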